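On seeing `C[Si](C)(C)C/[C:2](=[N:1]\C)[C:5](C)=[N+:9]=[N-:8]>>C[Si](C)(C)C[c:2]1[n:1](C)[n:8][n:9][c:5]1C`, the forecaster reasoned that the imine nitrogen N1 would use its lone pair to attack the terminal nitrogen N8 of the diazo group.

As drawn, from left to right, this step is a ring closure of an alpha-diazoimine to a 1,2,3-triazole.

In the reactant `C/[N:1]=[C:2](\C[Si](C)(C)C)[C:5](C)=[N+:9]=[N-:8]`, N1 carries a methyl group and is double-bonded to C2. C2 carries the trimethylsilylmethyl group and is joined by a single bond to C5. C5 carries a second methyl group and is double-bonded to N9, which is double-bonded in turn to the terminal N8. N9 bears a formal positive charge and N8 a formal negative charge. The product `C[c:5]1[n:9][n:8][n:1](C)[c:2]1C[Si](C)(C)C` holds a five-membered ring. No atom leaves, so reactant and product are isomers. C2 keeps the trimethylsilylmethyl group, C5 keeps its methyl group, and N1 keeps its methyl group. N1-N8 is the one new bond, and it closes the ring.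

The forecaster pictured the five atoms N1, C2, C5, N9 and N8 as a conjugated chain carrying six pi electrons. That chain would need only a rotation to bring its two ends together, and then a single new sigma bond should form. The forecaster assumed that the drawn imine geometry already placed the N1 lone pair on the side facing C5. The forecaster judged the methyl-bearing imine nitrogen a reasonably good nucleophile. It reasoned that the electronic match with the terminal diazo nitrogen would be favourable. The forecaster assumed that the methyl group on C5 and the trimethylsilylmethyl group on C2 would be spectators. From these points the forecaster concluded that the barrier would be low. The forecaster expected the new ring to make the step strongly downhill. It reasoned that so exothermic a closure would have an early transition state. The new bond should still be long at that point, and the chain should be bent only modestly from its planar form. The forecaster guessed a figure for the barrier and a figure for the forming N1-N8 distance.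

The calculation locates a transition state with a single imaginary frequency of 192i cm-1. Along the path the bonds change in one stage.

Barriers are counted from the reactant at its lowest located minimum; unless something else is named they are given in electronic energy, in the gas phase, at ωB97M-V/def2-TZVP//B3LYP-D3(BJ)/def2-SVP. How much does a surrounding medium change the climb? Going from the gas phase to the SMD (solvation model based on density) continuum model of acetonitrile at B3LYP-D3(BJ)/def2-SVP, in electronic energy, moves the barrier, counted from the reactant at its lowest located minimum, by 0.3 kcal/mol, which counts as about the same. Going from the gas phase to the SMD (solvation model based on density) continuum model of toluene at B3LYP-D3(BJ)/def2-SVP, in electronic energy, moves the barrier, counted from the reactant at its lowest located minimum, by 0.0 kcal/mol, which counts as about the same.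

And how high is the climb itself? Keeping the structures of the saddle point and of the minima on both sides as B3LYP-D3(BJ)/def2-SVP gave them, the barrier in electronic energy above the reactant at its lowest located minimum in the gas phase is 8.6 kcal/mol at B3LYP-D3(BJ)/def2-SVP, 9.1 kcal/mol at B3LYP-D3(BJ)/def2-TZVP, 10.7 kcal/mol at M06-2X/6-311+G(d,p), 8.7 kcal/mol at ωB97X-D/6-311+G(d,p) and 9.0 kcal/mol at ωB97M-V/def2-TZVP. The blind forecast of 11.0 kcal/mol for the barrier in electronic energy above the reactant at its lowest located minimum at ωB97M-V/def2-TZVP//B3LYP-D3(BJ)/def2-SVP in the gas phase was 2.0 kcal/mol too high, which counts as a hit.

The step as a whole comes out with a reaction energy of -29.9 kcal/mol in electronic energy between the separate, relaxed molecules of the two sides at ωB97M-V/def2-TZVP//B3LYP-D3(BJ)/def2-SVP in the gas phase.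

Now the geometry of the new ring bond. The optimised structures have an N1-N8 distance of 1.35 Å at the product end of the path and an N1-N8 distance of 2.37 Å at the transition state. The forecast of 2.10 Å for N1-N8 was 0.27 Å too short.

The electronic structure along the path comes next, and charges are IAO charges and bond orders are Wiberg bond orders in the IAO basis, at B3LYP-D3(BJ)/def2-SVP. The two ring-closing nitrogens open the path as N1 with a charge of -0.34 e at the reactant end of the path and N8 with a charge of -0.11 e. Next come N1 with a charge of -0.30 e at the transition state and N8 with a charge of -0.07 e.

How far have the bonds of the chain come? The structure at the saddle shows N1-N8 with a bond order of 0.25 and N9-N8 with a bond order of 2.22. In the carbon part of the chain stand C2-C5 with a bond order of 1.10 and N1-C2 with a bond order of 1.71. N1-N8 has made 16% of its change in bond order. The blind forecast that the transition state would be early holds: the transition state is early.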